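`Clc1ccc([C:4]#[N+:8][S-:3])cc1.CC(=O)O[CH:2]=[CH2:7]`

Which bonds have to be made and broken among C4, N8, S3, C2 and C7 in this reaction: `Clc1ccc([C:4]#[N+:8][S-:3])cc1.CC(=O)O[CH:2]=[CH2:7]>>CC(=O)O[C@@H:2]1[C:4](c2ccc(Cl)cc2)=[N:8][S:3][CH2:7]1`?

As drawn, from left to right, this step is a 1,3-dipolar cycloaddition of a nitrile sulfide to an alkene.

Start with the new bonds. Two bonds form: C4-C2 and S3-C7. None of the drawn bonds breaks outright. C2-C7, the double bond of the vinyl group, drops to a single bond, and C4-N8, drawn triple on the left, is drawn double on the right.

Now take the two molecules on the left one at a time. The first is a chain of three heavy atoms, C4, N8 and S3, with a formal positive charge on N8 and a formal negative charge on S3. S3 is terminal, bonded to N8 alone. C4 carries a benzene ring, and that ring has a chlorine atom para to C4. The second molecule is vinyl acetate. C2 is the vinyl carbon that bears the acetate oxygen and one hydrogen, and C7 is the methylene end, with two hydrogens.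

In the product the two formal charges are gone. The drawing joins the oxygen-bearing carbon to the aryl-bearing carbon, and the methylene end to sulfur. A five-membered ring of C2, C4, N8, S3 and C7 closes. C2 now holds four different partners, namely hydrogen, the acetate oxygen, C4 and C7, and it is drawn with one defined configuration.

The zero of every barrier is the separated molecules; every barrier here is an electronic energy at B3LYP-D3(BJ)/def2-SVP; no structure was relaxed in a solvent model: each such model acts on the gas-phase geometries as they are.

For this step the calculation gives a barrier of 5.7 kcal/mol in the gas phase and of 9.1 kcal/mol in a conductor-like polarizable continuum model of acetonitrile; the shift with the change of medium is +3.4 kcal/mol.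

Looking at all 570 counted steps of this class, a median shift of +2.6 kcal/mol is found, and a span of +1.7 kcal/mol to +4.4 kcal/mol for eight of ten; this step is one of the counted; it lies within that span.

Should a further step of the class come up, its barrier in the gas phase plus 2.6 kcal/mol stands for the one in the conductor-like model of acetonitrile, in most cases within 1.8 kcal/mol, the span's greatest distance from the median; that margin is on the change of medium alone; at 1.8 kcal/mol the margin is over half of the median's 2.6 kcal/mol: the rule says which way the barrier shifts rather than how far.

On the present step 5.7 kcal/mol plus 2.6 kcal/mol comes out at 8.3 kcal/mol; the barrier computed in the conductor-like model of acetonitrile is 9.1 kcal/mol; the gap, 0.8 kcal/mol, lies inside the margin; with nothing added the gap would be 3.4 kcal/mol.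

How often such an estimate holds was counted on some computed cases of the class; for further cases it may hold less often.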